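The question is which bonds this step makes, between which atoms, and what margin to keep on a further step of its class.

In `c1ccc([C:6]#[N+:8][CH2-:4])cc1.CN(C)C(=O)[C:1]#[CH:9]>>CN(C)C(=O)[C:1]1=[CH:9][CH2:4][N:8]=[C:6]1c1ccccc1`, a phenyl ring sits on C6 and a dimethylamide group on C1, while C4 carries two hydrogens and C9 carries one.

As drawn, from left to right, this step is a 1,3-dipolar cycloaddition of a nitrile ylide to an alkyne.

Two molecules stand on the left. One is the nitrile ylide `[CH2-:4][N+:8]#[C:6]c1ccccc1`: the phenyl ring, C6, N8 and C4 stand in a chain with a carbon-nitrogen triple bond in it, a formal positive charge on N8 and a formal negative charge on C4. The other, `[CH:9]#[C:1]C(=O)N(C)C`, is a terminal alkyne: C1-C9 is a triple bond, the carbonyl carbon of the amide stands on C1, and two methyl groups stand on the amide nitrogen.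

One molecule stands on the right: `CN(C)C(=O)[C:1]1=[CH:9][CH2:4][N:8]=[C:6]1c1ccccc1`, with a five-membered ring of C1, C9, C4, N8 and C6 and with no formal charges. Two bonds are new. C6-C1 joins the phenyl-bearing carbon to the amide-bearing alkyne carbon, and C4-C9 joins the methylene end of the ylide to the alkyne carbon that carries the hydrogen. No pair of atoms bonded on the left stands apart on the right. C1-C9 is drawn as a double bond in the product, and the carbon-nitrogen double bond of the ring is the former triple bond of the ylide.

A reaction energy is the difference between the separate, relaxed molecules of the two sides; one set of geometries, optimised at B3LYP-D3(BJ)/def2-SVP, serves both levels; all energies are electronic energies in the gas phase. For this step the calculation gives a reaction energy of -93.8 kcal/mol at M06-2X/def2-TZVP and of -98.8 kcal/mol at ωB97M-V/def2-TZVP: the reaction energy shifts by -5.0 kcal/mol. In this class, with 296 steps counted, shifts run from -5.7 kcal/mol to -4.2 kcal/mol in eight cases of ten, with a median of -4.8 kcal/mol; this step is among those counted and lies inside that span. On a further step of the class, take 4.8 kcal/mol off its reaction energy at M06-2X/def2-TZVP to estimate the one at ωB97M-V/def2-TZVP, with a margin of 0.9 kcal/mol (how far the span above reaches from its median); such a margin covers the move from one level to the other and says nothing of the error left at the second. Applied to this step, the rule turns -93.8 kcal/mol into -98.6 kcal/mol (less 4.8 kcal/mol), where ωB97M-V/def2-TZVP gives -98.8 kcal/mol, a gap of 0.2 kcal/mol, inside the margin.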